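What does it cost to carry one silyl group from one end of a three-carbon chain to the other? The step as drawn is `c1ccc(/[CH:5]=[CH:2]/[CH2:6][SiH3:3])cc1>>c1ccc([C@H:5]([SiH3:3])[CH:2]=[CH2:6])cc1`. As drawn, from left to right, this step is a 1,3-silyl shift of an allylsilane. In the reactant, C5 carries the phenyl ring and is doubly bonded to C2, while C6 is a methylene group bearing Si3. In the product, C5 holds the phenyl ring, Si3 and one hydrogen, and C6 is the terminal carbon of the new double bond. Si3-C5 forms and Si3-C6 breaks. C6-C2 rises to a double bond, and C2-C5 drops to a single bond.

What has to be known first is the geometry of the crossing. Does Si3 hang evenly between C5 and C6, or does it stay closer to one of them? As yardsticks, the calculation has Si3-C6 at 1.90 Å at the reactant end of the path and Si3-C5 at 1.92 Å at the product end of the path. The saddle point, with a single imaginary frequency of 357i cm-1, shows 2.34 Å for Si3-C5 and 2.41 Å for Si3-C6 at the transition state.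

How much of each bond is there at that point? Here, by bond order is meant the Wiberg bond order in the IAO basis, by charge the IAO charge, at B3LYP-D3(BJ)/def2-SVP. The optimised structure has Si3-C5 with a bond order of 0.24 at the transition state and Si3-C6 with a bond order of 0.21. In terms of progress, Si3-C5 stands at 26% of its change in bond order, while Si3-C6 stands at 79% of its change in bond order. At the transition state, Si3-C5 is less advanced than Si3-C6. And the chain beneath the silicon? Its two links show C6-C2 with a bond order of 1.32 at the transition state and C2-C5 with a bond order of 1.21.

Where does this point lie between reactant and product? The transition state is central, and on average the two forming and breaking bonds stand at 52% of their change in bond order at the transition state. Along the path the bonds change in one stage.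

Does charge shift as Si3 crosses over? For the silicon, the calculation places Si3 with a charge of 0.63 e at the reactant end of the path beside Si3 with a charge of 0.73 e at the transition state. The receiving carbon shows C5 with a charge of -0.15 e at the reactant end of the path and C5 with a charge of -0.27 e at the transition state.

Now the cost itself. Barriers are counted from the reactant at its lowest located minimum; unless something else is named they are given in electronic energy, in the gas phase, at ωB97M-V/def2-TZVP//B3LYP-D3(BJ)/def2-SVP. For this crossing, the computed result is a barrier in electronic energy above the reactant at its lowest located minimum at ωB97M-V/def2-TZVP//B3LYP-D3(BJ)/def2-SVP in the gas phase that comes to 47.3 kcal/mol. And where does the step end? It closes with a reaction energy of 4.4 kcal/mol in electronic energy between the separate, relaxed molecules of the two sides at ωB97M-V/def2-TZVP//B3LYP-D3(BJ)/def2-SVP in the gas phase.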